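I start with what the forecaster had: the structures, the bonds that change, and the question. It had no number from the calculation. The step as drawn is `CC(=O)[c:7]1[cH:5][cH:1][c:3]([O:11][CH2:13]/[CH:12]=[CH:10]/C)[cH:2][cH:8]1>>CC(=O)[C:7]1=[CH:5][C@H:1]([C@@H:10](C)[CH:12]=[CH2:13])[C:3](=[O:11])[CH:2]=[CH:8]1`.

The step drawn here, read from left to right, is a Claisen-type [3,3]-sigmatropic rearrangement of an allyl vinyl or allyl aryl ether, sulfide or amine.

I read the left side. The six-membered ring runs C7, C5, C1, C3, C2, C8. C3 carries O11. C7, opposite C3, carries the acetyl group. O11 is joined to C13, and C13 leads through C12 to C10, which bears a methyl group. C12 and C10 share the double bond of the chain.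

Now the right side. O11-C13 breaks. C1-C10 forms, a new bond between a ring carbon next to C3 and the far end of the chain. C3-O11 rises to a double bond. C12-C10 drops to a single bond, and C13-C12 rises to a double bond. In the ring, C1-C5 drops to a single bond. C5-C7 and C8-C2 each rise to a double bond. That is the drawing, and I commit to it.

What did the forecaster make of it? The forecaster reasoned that the ring would have to give up its aromatic stabilization. It reasoned that the barrier should stand above that of an aliphatic version of the same step. The forecaster expected the acetyl group to weaken the push from the ether oxygen and to raise the barrier a little. The forecaster guessed a single figure from that.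

Then the geometry. The forecaster pictured a dissociative saddle point, with the carbon-oxygen bond already stretched and the new carbon-carbon bond still long. It expected C1-C10 to be the longer of the two. The forecaster thought bond breaking and bond making would be equally far on. It expected the ring to be only partly disrupted at the saddle point. The forecaster concluded that the transition state should be central.

Now I go to the calculation. The saddle point has a single imaginary frequency of 317i cm-1. Its ring of six atoms is a chair.

I take the forming bond. The optimised structure has C1-C10 measuring 2.24 Å at the transition state.

The forecast of 2.23 Å for C1-C10 was 0.01 Å too short, which counts as a hit.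

Now the breaking bond. The path starts with O11-C13 measuring 1.43 Å at the reactant end of the path, and the saddle point has O11-C13 measuring 2.25 Å at the transition state.

The forecast of 2.05 Å for O11-C13 was 0.20 Å too short.

How far have the two bonds come? By bond order is meant the Wiberg bond order in the IAO basis, by charge the IAO charge, at B3LYP-D3(BJ)/def2-SVP. The saddle point carries C1-C10 with a bond order of 0.35 at the transition state and O11-C13 with a bond order of 0.22. C1-C10 has made 38% of its change in bond order, and O11-C13 has made 77% of its change in bond order. Bond breaking is ahead of bond making, contrary to the forecaster's guess that the two would be equally far on. The two forming and breaking bonds have made 58% of their change in bond order on average.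

The blind forecast that the transition state would be central holds: the saddle point is central.

I turn to the sequence. Along the path O11-C13 changes before C1-C10. Along the path the bonds change in one stage.

What of the bonds around them? The saddle point has C3-O11 with a bond order of 1.51 at the transition state, C1-C3 with a bond order of 1.14 and C1-C5 with a bond order of 1.30. The chain carries C13-C12 with a bond order of 1.59 and C12-C10 with a bond order of 1.35.

One question remains: how high is the climb? Unless something else is named, barriers are counted from the reactant at its lowest located minimum and given in electronic energy, in the gas phase, at ωB97M-V/def2-TZVP//B3LYP-D3(BJ)/def2-SVP. The calculation assigns the step a reaction energy of 12.2 kcal/mol in electronic energy between the reactant and the product, each at its lowest located minimum at ωB97M-V/def2-TZVP//B3LYP-D3(BJ)/def2-SVP in the gas phase. The climb comes out as a 40.6 kcal/mol barrier in electronic energy above the reactant at its lowest located minimum at ωB97M-V/def2-TZVP//B3LYP-D3(BJ)/def2-SVP in the gas phase.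

The blind forecast of 32.0 kcal/mol for the barrier in electronic energy above the reactant at its lowest located minimum at ωB97M-V/def2-TZVP//B3LYP-D3(BJ)/def2-SVP in the gas phase was 8.6 kcal/mol too low.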